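Look at what sits on the reacting atoms of the two molecules as drawn, `Br[C:7]#[N+:4][O-:2]` and `C[Si](C)(C)/[CH:1]=[CH:5]/C`. In the one that holds bromine, the bromine sits on C7, C7 is triply bonded to N4, and N4 carries O2, with a positive formal charge on N4 and a negative one on O2. In the other, C1 and C5 share a double bond. C1 carries the trimethylsilyl group and one hydrogen, and C5 carries a methyl group and one hydrogen.

Which atoms can react? C7 and O2 are the two ends of the chain, and C1 and C5 are the two ends of the double bond. Join end to end and you have a ring of five atoms: C1, C5, C7, N4 and O2. How many ways can the ends pair up? Two, and you can write both down. In one, C7-C5 forms and O2-C1 forms, with the trimethylsilyl-bearing carbon at oxygen: `Br[C:7]#[N+:4][O-:2].C[Si](C)(C)/[CH:1]=[CH:5]/C>>C[Si](C)(C)[C@H:1]1[O:2][N:4]=[C:7](Br)[C@@H:5]1C`. In the other, C7-C1 forms and O2-C5 forms, with the trimethylsilyl-bearing carbon at carbon: `Br[C:7]#[N+:4][O-:2].C[Si](C)(C)/[CH:1]=[CH:5]/C>>C[Si](C)(C)[C@@H:1]1[C:7](Br)=[N:4][O:2][C@H:5]1C`.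

What differs in the rings? In `C[C@H:5]1[C:7](Br)=[N:4][O:2][C@@H:1]1[Si](C)(C)C` the ring carbon with the trimethylsilyl group is bonded to O2, and the ring carbon with the methyl group is bonded to C7, which still holds the bromine. In `C[C@@H:5]1[O:2][N:4]=[C:7](Br)[C@H:1]1[Si](C)(C)C` those neighbours are swapped: C1, with the trimethylsilyl group, is bonded to C7, and C5, with the methyl group, is bonded to O2. What do the two have in common? In both, C1-C5 drops to a single bond, C7 and N4 are joined by a double bond, and O2 is bonded to N4 in the ring.

What would you expect from the structures alone? The forecaster reasoned, probably mistakenly, that silicon would put the largest occupied-orbital coefficient on C5; in this alkene it more likely lies on C1. The forecaster mistakenly thought that C1 would best tolerate positive character beside silicon, whereas silicon best stabilises positive charge on the β carbon, here C5. From those premises it reasoned that C7 should bond to C5 and that O2 should close onto C1. The forecaster argued that the trimethylsilyl group would do best beside the small oxygen end, with the methyl group beside the bromine-bearing carbon. The forecaster judged that both arguments pointed the same way. The forecaster expected that the path with the trimethylsilyl-bearing carbon at oxygen would have the lower barrier.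

Now for the energies: unless the sentence names something else, read every energy as electronic energy at ωB97M-V/def2-TZVP on geometries from B3LYP-D3(BJ)/def2-SVP in the gas phase and every barrier as measured from the separated molecules. The blind forecast that the trimethylsilyl-bearing carbon at oxygen path would have the lower barrier does not hold: the barrier in electronic energy above the separated molecules at ωB97M-V/def2-TZVP//B3LYP-D3(BJ)/def2-SVP in the gas phase on the trimethylsilyl-bearing carbon at oxygen path, 8.9 kcal/mol, and that on the trimethylsilyl-bearing carbon at carbon path, 8.9 kcal/mol, are about the same.

Follow each path to its saddle point. There, on each path, the reacting atoms form a ring of five atoms. For the charges further on, the bond orders are of Wiberg's kind, in the IAO basis and the charges are IAO charges, at B3LYP-D3(BJ)/def2-SVP. How long are the two forming bonds at that point? One path shows 2.28 Å for C7-C5 and 2.48 Å for O2-C1 at the transition state of the trimethylsilyl-bearing carbon at oxygen path. The other shows 2.31 Å for C7-C1 and 2.43 Å for O2-C5 at the transition state of the trimethylsilyl-bearing carbon at carbon path. How far along does that put the reaction? The transition state is early in both paths.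

Now set the two saddle points side by side. The barrier in electronic energy above the separated molecules at ωB97M-V/def2-TZVP//B3LYP-D3(BJ)/def2-SVP in the gas phase of the trimethylsilyl-bearing carbon at carbon path and that of the trimethylsilyl-bearing carbon at oxygen path lie 0.0 kcal/mol apart, which counts as about the same. Which path, then? The trimethylsilyl-bearing carbon at oxygen path and the trimethylsilyl-bearing carbon at carbon path lie too close to name a winner.

Where do the paths differ at the saddle point? Look at the two carbons of the former double bond. Along one path the saddle point carries -0.11 e on C5 at the transition state of the trimethylsilyl-bearing carbon at oxygen path and -0.39 e on C1. Along the other it carries -0.06 e on C5 at the transition state of the trimethylsilyl-bearing carbon at carbon path and -0.44 e on C1. And the two ends of the chain, C7 and O2? The two paths are about the same in the charge on C7 and the charge on O2, all at the transition state.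

Now the two rings at the end of each path. The reaction energy in electronic energy between the separate, relaxed molecules of the two sides at ωB97M-V/def2-TZVP//B3LYP-D3(BJ)/def2-SVP in the gas phase on the trimethylsilyl-bearing carbon at carbon path, -60.7 kcal/mol, is lower than that on the trimethylsilyl-bearing carbon at oxygen path, -56.1 kcal/mol. One last look at the barriers: the barrier in electronic energy above the separated molecules at B3LYP-D3(BJ)/def2-SVP in the gas phase on the trimethylsilyl-bearing carbon at oxygen path, 3.2 kcal/mol, and that on the trimethylsilyl-bearing carbon at carbon path, 3.1 kcal/mol, are about the same.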